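Which bonds does the step `F[C:9]F.C[Si](C)(C)[C:2](C)=[CH2:6]>>C[Si](C)(C)[C@@:2]1(C)[C:9](F)(F)[CH2:6]1` make and break, and between which labelled atoms? The step drawn here, read from left to right, is an addition of a singlet carbene to an alkene (cyclopropanation). C9-C6 and C9-C2 are the two bonds to be made, and both are new on the product side. C6-C2, the double bond of the reactant, drops to a single bond, and no bond drawn on the left is gone on the right. The carbene is difluorocarbene, `F[C:9]F`, in which C9 carries two fluorine atoms and nothing else. C9 has two bonds on the left and four on the right. The alkene is `[CH2:6]=[C:2](C)[Si](C)(C)C`. Its C2 bears a methyl group and a trimethylsilyl group, attached through silicon, and its C6 is a methylene end with two hydrogens. The product is the cyclopropane `C[C@@:2]1([Si](C)(C)C)[CH2:6][C:9]1(F)F`, with a three-membered ring of C2, C6 and C9. Each of C2 and C6 has C9 as a new neighbour, and C9 is a ring carbon bearing two fluorine atoms. C2 has four different neighbours in the product: the methyl carbon, silicon, C6 and C9. The drawing gives C2 a defined configuration. One set of geometries, optimised at B3LYP-D3(BJ)/def2-SVP, serves both levels; the energies are electronic, in the gas phase; by reaction energy is meant the difference between the separate, relaxed molecules of the two sides. From M06-2X/def2-TZVP to ωB97M-V/def2-TZVP this step's reaction energy goes from -56.6 kcal/mol to -52.8 kcal/mol; the shift is +3.8 kcal/mol. Among the 153 steps counted for this class, the median shift is +2.9 kcal/mol, with eight of ten between +2.3 kcal/mol and +3.4 kcal/mol; this step, one of those counted, lies over that span. Given a further step of the class, add 2.9 kcal/mol to its reaction energy at M06-2X/def2-TZVP to estimate the one at ωB97M-V/def2-TZVP; 0.6 kcal/mol is the margin (how far that span reaches from its median); the margin is on the shift between the two levels alone, not on how accurate either level is. Applied to this step, the rule turns -56.6 kcal/mol into -53.7 kcal/mol (plus 2.9 kcal/mol); the value computed at ωB97M-V/def2-TZVP is -52.8 kcal/mol, a gap of 0.9 kcal/mol, outside the margin; the rule aside, 3.8 kcal/mol separates the value at M06-2X/def2-TZVP from the value at ωB97M-V/def2-TZVP.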